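`c1coc([C:10](=[CH:9]/[CH:2]=[CH2:4])/[CH:5]=[CH:1]\[CH3:8])n1`

Notes for later: one step, read from the structures. Start with what hangs where. C8 is a methyl end, and it sits on C1. C4 is a methylene end, and it sits on C2. The molecule also carries a five-membered ring with one oxygen and one nitrogen. That ring hangs on C10, the middle carbon of an open chain that runs C8, C1, C5, C10, C9, C2, C4. Neither end of the chain has any other group next to it.

The step as drawn: `c1coc([C:10](=[CH:9]/[CH:2]=[CH2:4])/[CH:5]=[CH:1]\[CH3:8])n1>>c1coc([C:10](/[CH:9]=[CH:2]\[CH3:4])=[CH:5]/[CH:1]=[CH2:8])n1`.

Read the labels across the arrow. H8-C8 breaks and H8-C4 forms. In the same step C8-C1, C5-C10 and C9-C2 each rise to a double bond, while C1-C5, C10-C9 and C2-C4 each drop to a single bond. The methyl end and the methylene end have traded places, and the ring stays on C10.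

The step drawn here, read from left to right, is a [1,7]-sigmatropic hydrogen shift.

Now what one might expect from the drawing alone. The forecaster pictured a helical chain with the hydrogen bridging the two ends. The forecaster reasoned that both arms were cis-disposed, which would let those ends approach each other. It thought the reactant should pay little to reach that shape. It judged that the ring on C10 would do little to the hydrogen transfer. The forecaster concluded that a long but well-overlapped transition state should make this an easy hydrogen migration. The forecaster reasoned that the product was the same molecule as the reactant, with the chain simply read backwards. It concluded that the reaction energy should vanish by symmetry.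

On to the height of the climb. Energies are given in electronic energy at ωB97M-V/def2-TZVP//B3LYP-D3(BJ)/def2-SVP in the gas phase, unless something else is named, and a barrier is counted from the reactant at its lowest located minimum. The calculation gives a barrier of 28.0 kcal/mol in electronic energy above the reactant at its lowest located minimum at ωB97M-V/def2-TZVP//B3LYP-D3(BJ)/def2-SVP in the gas phase. The blind forecast of 25.0 kcal/mol for the barrier in electronic energy above the reactant at its lowest located minimum at ωB97M-V/def2-TZVP//B3LYP-D3(BJ)/def2-SVP in the gas phase lies 3.0 kcal/mol under the calculated value.

Same saddle point now, read across levels. On the geometries optimised at B3LYP-D3(BJ)/def2-SVP, the saddle point's and those of the minima on both sides, the barrier in electronic energy above the reactant at its lowest located minimum in the gas phase comes to 20.6 kcal/mol at B3LYP-D3(BJ)/def2-SVP, 23.0 kcal/mol at B3LYP-D3(BJ)/def2-TZVP, 23.6 kcal/mol at ωB97X-D/def2-SVP, 25.9 kcal/mol at ωB97X-D/def2-TZVP and 28.0 kcal/mol at ωB97M-V/def2-TZVP. Three differences against the geometry's own level are worth writing down. Going from B3LYP-D3(BJ)/def2-SVP to B3LYP-D3(BJ)/def2-TZVP//B3LYP-D3(BJ)/def2-SVP, in electronic energy in the gas phase, raises the barrier, counted from the reactant at its lowest located minimum, by 2.4 kcal/mol. Next, going from B3LYP-D3(BJ)/def2-SVP to ωB97X-D/def2-SVP//B3LYP-D3(BJ)/def2-SVP, in electronic energy in the gas phase, raises the barrier, counted from the reactant at its lowest located minimum, by 3.0 kcal/mol. Then, going from B3LYP-D3(BJ)/def2-SVP to ωB97X-D/def2-TZVP//B3LYP-D3(BJ)/def2-SVP, in electronic energy in the gas phase, raises the barrier, counted from the reactant at its lowest located minimum, by 5.3 kcal/mol.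

Last question: where does the step lead? The path ends at a reaction energy of 0.3 kcal/mol in electronic energy between the minima at the two ends of the path at ωB97M-V/def2-TZVP//B3LYP-D3(BJ)/def2-SVP in the gas phase. The same path has a reaction energy of 0.2 kcal/mol in electronic energy between the minima at the two ends of the path at B3LYP-D3(BJ)/def2-SVP in the gas phase. The two sides show a reaction energy of 0.0 kcal/mol in electronic energy between the separate, relaxed molecules of the two sides at ωB97M-V/def2-TZVP//B3LYP-D3(BJ)/def2-SVP in the gas phase. The blind forecast of 0.0 kcal/mol for the reaction energy in electronic energy between the separate, relaxed molecules of the two sides at ωB97M-V/def2-TZVP//B3LYP-D3(BJ)/def2-SVP in the gas phase is exactly the calculated value and counts as a hit.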